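Question: for the addition of `[CH2:5]=[N+:2](C)[N-:4]C(C)=O` to `[CH2:1]=[CH:6]C(=O)OC`, which gives the five-membered ring of `COC(=O)[C@H]1CCN(C)N1C(C)=O`, how high is the barrier, how long are the two new bonds at the saddle point, and where on the path does that saddle point lie?

The forecaster thought of the acetyl group on N4 as a sink for the negative charge of that nitrogen. It reasoned that N4 would therefore be a weaker nucleophile than an anionic nitrogen without such a group. The forecaster mistakenly argued that C5 should carry the greater share of the highest occupied orbital of its molecule, a share that in an azomethine imine lies on the terminal nitrogen N4, and from that premise it concluded that C5 would make the earlier contact. It reasoned that the lowest empty orbital of the acrylate should be greatest at the unsubstituted carbon C1. From this the forecaster expected the bond from C5 to C1 to be the shorter of the two at the saddle point, and it expected the bond from N4 to C6 to trail it. On the energy, the forecaster reasoned that the electronic barrier should stay small since both molecules are stabilised and charge transfer would be moderate, though the first reason is mistaken, as stabilising the reactants tends to raise a barrier. It expected the entropy cost of bringing two molecules together to push the free energy barrier up from there. The forecaster judged that both new bonds would still be long compared with the product and the reactants hardly distorted, so that the saddle point should come early.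

Now the answer from the calculation. As to names, partner A is `[CH2:5]=[N+:2](C)[N-:4]C(C)=O`, which bears N2, N4 and C5, and partner B is `[CH2:1]=[CH:6]C(=O)OC`, which bears C1 and C6. As drawn, C5-C1 forms and N4-C6 forms, and these two new bonds close the ring. The approach is exo, with the acrylate s-cis, and the path runs in one stage.

Geometry comes before energy. The optimised saddle point has C5-C1 measuring 2.11 Å at the transition state, against C5-C1 measuring 1.54 Å at the product end of the path. The blind forecast of 2.18 Å for C5-C1 at the transition state was 0.07 Å too long, which counts as a hit. The carbon-nitrogen contact is found with N4-C6 measuring 2.41 Å, and it ends as N4-C6 measuring 1.46 Å at the product end of the path. On this second distance, the blind forecast of 2.50 Å for N4-C6 at the transition state was 0.09 Å too long, which counts as a hit.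

For the energies a convention is needed: energies are given in free energy (harmonic, 1 M) at ωB97M-V/def2-TZVP//B3LYP-D3(BJ)/def2-SVP in the gas phase, unless something else is named, and a barrier is counted from the separated molecules. With several functionals applied to one set of geometries, keeping the structures of the saddle point and of the minima on both sides as B3LYP-D3(BJ)/def2-SVP gave them, the barrier in free energy (harmonic, 1 M) above the separated molecules in the gas phase is 12.8 kcal/mol at B3LYP-D3(BJ)/def2-SVP, 18.1 kcal/mol at M06-2X/6-311+G(d,p), 15.8 kcal/mol at PBE0-D3(BJ)/def2-TZVP, 20.5 kcal/mol at ωB97X-D/def2-TZVP and 20.0 kcal/mol at ωB97M-V/def2-TZVP. The ring closure itself comes with a reaction energy of -33.2 kcal/mol in free energy (harmonic, 1 M) between the separate, relaxed molecules of the two sides at ωB97M-V/def2-TZVP//B3LYP-D3(BJ)/def2-SVP in the gas phase. The climb that is asked for is a barrier in free energy (harmonic, 1 M) above the separated molecules at ωB97M-V/def2-TZVP//B3LYP-D3(BJ)/def2-SVP in the gas phase that comes to 20.0 kcal/mol. Set against that number, the blind forecast of 24.0 kcal/mol for the barrier in free energy (harmonic, 1 M) above the separated molecules at ωB97M-V/def2-TZVP//B3LYP-D3(BJ)/def2-SVP in the gas phase was 4.0 kcal/mol too high.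

What remains is the place of the saddle point on the path. Here bond orders are Wiberg bond orders in the IAO basis and charges are IAO charges, at B3LYP-D3(BJ)/def2-SVP. In these terms C5-C1 has covered 40% of the way to its product bond order at the transition state, while N4-C6 has covered 21% of the way to its product bond order. Over both contacts, on average the two forming bonds stand at 31% of their change in bond order. The blind forecast that the transition state would be early holds: the transition state is early.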